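`C1CC[CH:4]=[N+:8]([O-:1])C1.FC(F)(F)[N:5]=[CH2:6]`

Start with what is drawn and trust nothing else. In one molecule C4 carries one hydrogen and one ring methylene group and is joined by a double bond to N8. N8 is drawn with a plus sign, carries O1, which is drawn with a minus sign, and holds a ring methylene group of its own. The ring of this molecule has six atoms, and four of them are plain methylene groups. In the other molecule N5 carries the trifluoromethyl group and is joined by a double bond to C6, a methylene end. The step as a whole is `C1CC[CH:4]=[N+:8]([O-:1])C1.FC(F)(F)[N:5]=[CH2:6]>>FC(F)(F)[N:5]1[C@H:4]2CCCC[N:8]2[O:1][CH2:6]1`. The step drawn here, read from left to right, is a 1,3-dipolar cycloaddition of a nitrone to an imine.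

Compare the two sides atom by atom. C4-N5 forms and O1-C6 forms. C4-N8 drops to a single bond, and N5-C6 drops to a single bond. The atoms N5, C4, N8, O1 and C6 make up the new ring of the product. C4 keeps its hydrogen there, and the trifluoromethyl group stays on N5. The signs on N8 and O1 are gone from the drawing. In the calculation the transition state is endo, with the trifluoromethyl group on N5 pointing to the side of N8, the dipole's middle atom.

Numbers come next, and their terms come with them. What follows is electronic energy at B3LYP-D3(BJ)/def2-SVP in the gas phase, with each barrier counted from the complex of the two partners, wherever nothing else is named. Also, by bond order is meant the Wiberg bond order in the IAO basis.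

Now test the two contacts that the drawing demands. How far apart are C4 and N5, and O1 and C6, at the start? 1% of the way along the stretch of the path in which the bonds change, the electronic energy at B3LYP-D3(BJ)/def2-SVP in the gas phase lies 1.4 kcal/mol above the complex of the two partners; C4-N5 measures 2.70 Å (bond order 0.06), O1-C6 measures 2.25 Å (0.18). The path has a single stage.

Where on that path does the transition state lie, taken as a place? 53% of the stretch of the path in which the bonds change lies before the transition state. And taken by the bonds C4-N5 and O1-C6, is it early, central or late? At the transition state the two forming bonds stand, on average, at 50% of their change in bond order; under 40% counts as early and over 60% as late, so it is central; the per cent of the stretch measures something else, the place on the way.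

How high does it stand, and what does a second level of theory say? The calculation finds a barrier of 9.6 kcal/mol at B3LYP-D3(BJ)/def2-SVP in the gas phase, in electronic energy, above the complex of the two partners. Beside it stands a barrier of 9.3 kcal/mol at ωB97M-V/def2-TZVP//B3LYP-D3(BJ)/def2-SVP in the gas phase, in electronic energy, above the complex of the two partners.

How long are C4-N5 and O1-C6 near the close of the stretch, and what bond order do they carry there? 96% of the way along the stretch of the path in which the bonds change, the electronic energy at B3LYP-D3(BJ)/def2-SVP in the gas phase lies 2.2 kcal/mol below the complex of the two partners; C4-N5 measures 1.56 Å (bond order 0.87), O1-C6 measures 1.45 Å (0.92). The path goes on beyond the point at 96% of that stretch: the energy there is still 7.8 kcal/mol above the minimum at the product end of the path. Overall the step has a -10.0 kcal/mol reaction energy at B3LYP-D3(BJ)/def2-SVP in the gas phase, in electronic energy, between the minima at the two ends of the path.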